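`[CoH:3]<-1(<-[C-:6]#[O+])(<-[C-]#[O+])(<-[CH:4](CNc2nc(c(C(=O)c3ccc(cc3)[N+](=O)[O-])s2)N)=[CH2:2]1)<-[P:5](c1ccccc1)(c1ccccc1)c1ccccc1`

Next to the cobalt, Co3, sit a hydrogen, H3, an alkene held side-on through C2 and C4, and the other ligands of this catalytic step, drawn here: `[CoH:3]<-1(<-[C-:6]#[O+])(<-[C-]#[O+])(<-[CH:4](CNc2nc(c(C(=O)c3ccc(cc3)[N+](=O)[O-])s2)N)=[CH2:2]1)<-[P:5](c1ccccc1)(c1ccccc1)c1ccccc1>>[Co:3]([CH2:2][CH2:4]CNc1nc(c(C(c2ccc([N+](=O)[O-])cc2)=O)s1)N)(<-[C-]#[O+])(<-[C-:6]#[O+])<-[P:5](c1ccccc1)(c1ccccc1)c1ccccc1`. The ligands on Co3 at the start include triphenylphosphine and two carbon monoxide ligands. For us medicinal chemists the recognisable part lies away from the metal: C4 carries a side chain with a secondary amine, and that chain ends in a thiazole ring with a free amino group and a nitrobenzoyl group on it. The far end stays the same in the drawing, and the atoms to watch are H3, Co3, C2 and C4. What happens here is a hydride shift from cobalt to the inner carbon of a bound alkene. The drawing of the end keeps C2 on Co3, now as the carbon of an alkyl group that still carries the side chain. C4-H3 forms, and Co3-H3 and Co3-C4 pass into an agostic contact. Behind the energies and coordinates stands a neural network potential named OrbMol v2; OrbMol v2 aims to copy ωB97M-V/def2-TZVPD, and a small network trained at this level on like steps corrected energies and geometries alike. Now, colleague, the drawing leaves some matters open, and I put them to you as questions. Does the alkene already sit ready for the shift at the start? At the start the alkene is already lined up with the bond from Co3 to H3. Which group stands across the metal from H3, and does that change? On Co3, P5 starts opposite H3, and at the end it still stands opposite H3. Does the new alkyl group keep any hold on the metal through H3 and C4? The drawing leaves it out, but at the end H3 and C4 are still held by Co3, an agostic contact. In which spin state do we work? All three points were computed with paired spins, as a singlet. With those settled, follow the atoms through the three points, beginning with the hydrogen on its way across. At the saddle point C4-H3 is 1.61 Å, in the product form 1.23 Å. Co3-H3 moves from 1.47 Å through 1.50 Å at the transition state to 1.65 Å. Next comes the metal with its alkene carbons. In the reactant form Co3-C4 is 2.25 Å, at the saddle point 2.15 Å, in the product form 2.16 Å. Co3-C2 runs from 2.08 Å at the saddle to 1.97 Å in the product form. The carbon pair of the former alkene has its own story. In the reactant form C4-C2 is 1.36 Å, at the transition state 1.40 Å, in the product form 1.47 Å. Then the spectators on the metal. At the transition state Co3-P5 comes to 2.18 Å; it is 2.21 Å in the reactant form and 2.14 Å in the product form. Co3-C6 measures 1.78 Å in the transition structure, against 1.76 Å in the reactant form and 1.82 Å in the product form. The geometry of the crossing has one further reading. At the transition state the angle C2-Co3-H3 comes to 87°. Energies come last. Gas-phase electronic energy is meant, measured from the first minimum. The hydride shift has to pass an activation barrier of 3.1 kcal/mol. The barrier belongs to one starting conformer. The end lies at 0.1 kcal/mol against the start, which counts as level. Zero-point energy is missing from the electronic energies, while a hydrogen moves in this step. One last note for your file. Forms with the ligands rearranged were not computed. No other reactive group of the molecule was examined.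

Which carbon ends on cobalt was set by the drawing and not found by the calculation.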